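In `CC(=O)[N-:3]/[N+:1](C)=[N:8]/C.C/[CH:4]=[CH:5]/[N+](=O)[O-]>>CC(=O)[N:3]1[N:1](C)[N:8](C)[C@@H:5]([N+](=O)[O-])[C@@H:4]1C` the left-hand molecule is a chain of three nitrogen atoms. An acetyl group sits on N3, which carries the formal negative charge. N1, the middle atom of the chain, carries a methyl group and the formal positive charge, and a double bond as drawn joins it to N8. N8 carries the other methyl group. The right-hand molecule is an alkene: C4 bears a methyl group and a hydrogen, C5 bears a nitro group and a hydrogen. The step drawn here, read from left to right, is a 1,3-dipolar cycloaddition of an azimine to an alkene.

Two bonds form, N8-C5 and N3-C4. N8-N1 drops to a single bond; C5-C4 drops to a single bond as well. In the new ring the nitro-bearing C5 is bonded to N8, and the methyl-bearing C4 is bonded to the acetyl-bearing N3. The product `CC(=O)N1[C@@H](C)[C@H]([N+](=O)[O-])N(C)N1C` holds a ring of five atoms, three of them nitrogen and two of them carbon.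

Now the path, from the reactant end onward. Throughout, energies are given in electronic energy at B3LYP-D3(BJ)/def2-SVP in the gas phase, unless something else is named, and a barrier is counted from the complex of the two partners. Also, by bond order is meant the Wiberg bond order in the IAO basis, by charge the IAO charge. The atoms to watch are the pair N3 and C4 and the pair N8 and C5. In the calculation, 26% into the stretch of the path in which the bonds change, the electronic energy at B3LYP-D3(BJ)/def2-SVP in the gas phase stands at 6.5 kcal/mol above the complex of the two partners; N8-C5 is 2.57 Å long (bond order 0.10), N3-C4 is 2.14 Å long (0.27).

Where does the transition state lie? The transition state comes at 40% of the stretch of the path in which the bonds change. Its shape is endo, with the nitro group as the reference group. How high does it stand? The calculation gives a barrier of 8.7 kcal/mol in electronic energy above the complex of the two partners at B3LYP-D3(BJ)/def2-SVP in the gas phase. Beside it stands a barrier of 11.9 kcal/mol in electronic energy above the complex of the two partners at ωB97M-V/def2-TZVP//B3LYP-D3(BJ)/def2-SVP in the gas phase.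

How far have the bond changes come at that point? Judged by how far the bond changes have come at the transition state, 32% on average (under 40% early, over 60% late), the transition state is early; the per cent of the stretch says where it lies on the way, which is another measure.

Which of the two new bonds has come further at the transition state? At the transition state, N3-C4 is further along than N8-C5.

And do N3-C4 and N8-C5 change together or one after the other? Along the path N3-C4 changes before N8-C5. Along the path the bonds change in one stage.

At what point of the path does each new bond reach the middle of its change? N3-C4 reaches half of its change at 39% of the stretch of the path in which the bonds change, and N8-C5 reaches half of its change at 77% of that stretch.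

Past the transition state, look again at N3-C4 and N8-C5. On the computed path, 51% into the stretch of the path in which the bonds change, the electronic energy at B3LYP-D3(BJ)/def2-SVP in the gas phase stands at 7.0 kcal/mol above the complex of the two partners; N8-C5 is 2.39 Å long (bond order 0.24), N3-C4 is 1.68 Å long (0.72).

The point at 51% of that stretch is not the path's end: its energy stands 32.4 kcal/mol above the minimum at the product end of the path. The computed step has a -25.4 kcal/mol reaction energy in electronic energy between the minima at the two ends of the path at B3LYP-D3(BJ)/def2-SVP in the gas phase.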